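A forecaster was shown the drawn structures, the list of bonds that change, the method and the medium, and nothing more: no geometry of the saddle point and no energy. The reactant is `N[CH:2]([CH:9]=O)[CH:3]1C[NH:5]1`, the product `N/[CH:2]=[CH:3]/C[NH:5][CH:9]=O`. In the reactant, C2 carries an amino group and the formyl carbon C9, and it is bonded to C3, which sits in a three-membered ring with N5 and a methylene carbon. In the product the three-membered ring is gone, C9 is bonded to N5, and a double bond is drawn between C2 and C3. Reading the two drawings side by side, C9-C2 breaks, N5-C3 breaks and N5-C9 forms. The four atoms N5, C9, C2 and C3 make up a four-membered ring at the transition state.

From these drawings the forecaster reasoned toward a barrier. It reasoned that opening the small ring would help the loss of the ring bond at nitrogen. It thought that the amino group on C2 could support the developing double bond, and it pictured the formyl carbon as a ready partner for the lone pair on nitrogen. The forecaster judged that a four-centre arrangement with three bonds changing at once would be geometrically awkward. The help from ring opening was expected to reduce that cost and to leave a good part of it standing. On the position of the transition state, the forecaster argued that so stable a product should keep the transition state from being late. It reasoned that the new bond to nitrogen would need real progress before the two cleavages could pay, so it guessed a central transition state. The breaking ring bond was expected to be stretched moderately beyond its ring value. The forming bond was expected to be still appreciably longer than a normal amide bond.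

The geometry comes before the energies. At the saddle point the calculation gives C9-C2 at 1.80 Å and N5-C3 at 1.83 Å and N5-C9 at 1.60 Å at the transition state. On the two bonds at nitrogen: N5-C3 at the transition state, 1.83 Å, is longer than N5-C9, 1.60 Å. For what follows, bond orders are Wiberg bond orders in the IAO basis and charges are IAO charges, at B3LYP-D3(BJ)/def2-SVP on the data set's geometries. The calculation gives C9-C2 with a bond order of 0.60 at the transition state, N5-C3 with a bond order of 0.52 and N5-C9 with a bond order of 0.75. The bond between the two carbon atoms that end up doubly bonded appears as C2-C3 with a bond order of 1.18. On how far each has come: C9-C2 has made 37% of its change in bond order, and N5-C9 has made 60% of its change in bond order. For the ring bond, N5-C3 has made 48% of its change in bond order. Over the set, on average the three forming and breaking bonds stand at 48% of their change in bond order.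

The question of height needs a convention: unless something else is named, an energy here is an electronic energy at B3LYP-D3/TZVP in the gas phase, and a barrier is counted from the reactant as the data set optimised it on its own. The saddle point and the energies, at B3LYP-D3/TZVP, come from the RGD1 data set, which assigned the saddle point to this reaction with a trained classifier and reports no path followed from it at a DFT level; ours, on the data set's geometries, are the bond orders and charges, at B3LYP-D3(BJ)/def2-SVP. The data set lists this step in the opposite direction: the side told here as the reactant is the one that it lists as the product, and the barrier told here is counted from the data set's own energies of the saddle point and of that side. For the step as told here the calculation gives a barrier in electronic energy at B3LYP-D3/TZVP in the gas phase (above the reactant as the data set optimised it on its own) that comes to 46.3 kcal/mol. Between the two sides it gives a reaction energy in electronic energy at B3LYP-D3/TZVP in the gas phase (between the molecules of the two sides, each as the data set optimised it on its own) that comes to -35.2 kcal/mol. The way back meets an 81.5 kcal/mol reverse barrier in electronic energy at B3LYP-D3/TZVP in the gas phase (above the product as the data set optimised it on its own).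

The verdicts can now be taken item by item. On the barrier: the blind forecast of 42.0 kcal/mol for the barrier in electronic energy at B3LYP-D3/TZVP in the gas phase (above the reactant as the data set optimised it on its own) lies 4.3 kcal/mol under the calculated value. On the position of the transition state: the blind forecast that the transition state would be central holds: this is a central transition state. On the breaking ring bond: the blind forecast of 1.80 Å for N5-C3 at the transition state is 0.03 Å shorter than the calculated value and counts as a hit. On the forming bond: the forecast of 1.95 Å for N5-C9 is 0.35 Å longer than the calculated value.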